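`[BH3-:8][NH3+:6].COC[C:9](c1ccc(F)cc1)=[O:1]>>[BH2:8][NH2:6].COC[C@@H:9](c1ccc(F)cc1)[OH:1]`

`[BH3-:8][NH3+:6].COC[C:9](c1ccccc1Cl)=[O:1]>>[BH2:8][NH2:6].COC[C@@H:9](c1ccccc1Cl)[OH:1]`

The two reactions shown share their class: either one, taken from left to right as drawn, is a transfer of two hydrogens from an amine borane to a carbonyl group.

Same in both members: the left-hand side holds the amine borane, H6 on N6 and H8 on B8, beside a ketone whose carbonyl carbon C9 is double-bonded to O1 and carries a methoxymethyl chain plus a benzene ring. The right-hand side holds an alcohol and a neutral boron-nitrogen molecule, B8 joined to N6, with the formal charges of the amine borane gone. New on the right: H6-O1 and H8-C9. Gone on the right: H6-N6 and B8-H8. C9-O1 drops to a single bond, and C9, now bearing the former H8, is drawn as a stereocentre. The one change between the members is the aryl group on C9. The 4-fluorophenyl member has fluorine on the ring carbon opposite the one bonded to C9; the 2-chlorophenyl member has chlorine on the ring carbon next to that one. On both sides of each reaction the aryl group stands directly on C9, an atom whose bonds change, and the halogen is further off, on the ring.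

One definition serves both members: right-hand side less left-hand side, taken between the separate, relaxed molecules of the two sides; a difference of 1.0 kcal/mol or less is too close to call; above that, the lower reaction energy is the more negative or less positive one; what is compared throughout is the electronic reaction energy in the gas phase; at neither level is a structure relaxed again: reactants and products stand as optimised at B3LYP-D3(BJ)/def2-SVP. For the reaction energy at B3LYP-D3(BJ)/def2-SVP the calculation returns -17.6 kcal/mol for the 4-fluorophenyl member and -24.9 kcal/mol for the 2-chlorophenyl member; the 2-chlorophenyl member's reaction energy is the lower of the two, by 7.3 kcal/mol. The 4-fluorophenyl member's reaction energy at B3LYP-D3(BJ)/def2-TZVP amounts to -18.4 kcal/mol, the 2-chlorophenyl member's to -24.9 kcal/mol: a difference of 6.5 kcal/mol, and the 2-chlorophenyl member lies lower. Run the 2-chlorophenyl member's reaction forwards and the 4-fluorophenyl member's backwards, on paper: the energy of that exchange is the 2-chlorophenyl member's reaction energy less the 4-fluorophenyl member's. The shifts from B3LYP-D3(BJ)/def2-SVP to B3LYP-D3(BJ)/def2-TZVP are -0.8 kcal/mol (the 4-fluorophenyl member) and 0.0 kcal/mol (the 2-chlorophenyl member); that takes the difference from -7.3 kcal/mol to -6.5 kcal/mol: a change of 0.8 kcal/mol. The count for this class covers 271 pairs built from 249 reactions: a pair's difference changes by a median of 0.4 kcal/mol, against 0.5 kcal/mol for a reaction energy alone, both as sizes; in eight pairs out of ten the change is 1.0 kcal/mol or less; a lower member is named at B3LYP-D3(BJ)/def2-SVP in 198 pairs; at B3LYP-D3(BJ)/def2-TZVP that member stays lower in 187, gives way in none, and the call is too close in 11; this pair was itself counted. For one more pair from the class, the difference at B3LYP-D3(BJ)/def2-SVP is kept as the estimate at B3LYP-D3(BJ)/def2-TZVP, with 1.0 kcal/mol either way covering eight cases out of ten; the ranking is kept in 187 of 198 ranked pairs; for a single reaction energy the median shift is 0.5 kcal/mol, above the difference's 0.4 kcal/mol yet under two times that; whether either level is right in itself, these counts do not say. This pair's own difference changes by 0.8 kcal/mol between the two settings, within the rule's 1.0 kcal/mol; the 2-chlorophenyl member stays the lower member, at B3LYP-D3(BJ)/def2-SVP and at B3LYP-D3(BJ)/def2-TZVP.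

How often such an estimate holds was counted on some computed cases of the class; for further cases it may hold less often.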